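Your question was which bonds change in this step and what the change costs. Here is the step: `C=C(C)[C@@H]1CC[C@]2(C)CC[C:3](=[O:6])[C@H](C)[C@]2(O)C1.[RuH:5]<-1<-2<-3<-4<-5<-6([O]CC[NH:1]6C)<-[cH]6[cH]5[c]4([cH]3[cH]2[c]16C(C)C)C>>C=C(C)[C@@H]1CC[C@]2(C)CC[C@@H:3]([OH:6])[C@H](C)[C@]2(O)C1.[Ru:5]<-1<-2<-3<-4<-56(<-[cH]7[cH]1[c]2(C(C)C)[cH]3[cH]4[c]57C)[O]CC[N:1]6C`. As the drawing has it, C3-H5 and O6-H1 form while Ru5-H5 and N1-H1 break. What happens here is the reduction of a carbonyl group by a ruthenium hydride and the amine bound beside it. An arrow in the drawing shows a ligand atom that lends electrons to the metal, and neighbouring carbons with arrows are held side-on as one unit. The origin of both energies and geometries is OrbMol v2 (a neural network potential). At the start Ru5 bears cymene and an amino alkoxide. Ru5 also carries the hydride H5, and N1 carries H1 and a methyl group. The partner has C3 double-bonded to O6 in a pair of fused carbon rings, and it also bears a methyl group on the carbon bonded to C3, a hydroxyl group at a ring fusion and an isopropenyl group. At the start and at the end the two drawn molecules lie together as one complex. The final form holds a secondary alcohol at C3 and a ruthenium amide in which N1 keeps its methyl group.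

The forecaster had the structures, the type of step, the method and a remark on the start, but no number. The forecaster noted the hydride on Ru5 and the acidic proton on N1 lined up with the carbonyl, and it reasoned that both hydrogens moved in one concerted but uneven event, with the hydride leading. It judged that the electron-rich cymene ring and the alkoxide donor made the hydride strongly nucleophilic, which favoured a modest barrier. It then weighed the hindered ketone and expected the cymene ring to press against the fused rings, adding some strain. It also reasoned that the start was a bound minimum, probably with a hydrogen bond from N1-H1 to O6, and that the barrier included the loss of that preorganisation. For the overall energy, it set the favourable change from carbonyl to alcohol against the metal's loss of its hydride, softened by donation from the amido nitrogen, and expected a slightly uphill balance. From that balance and the hindered carbonyl, it expected a saddle central to slightly late for hydride movement.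

Now the calculation. OrbMol v2 approximates ωB97M-V/def2-TZVPD, and a small network trained at this level on like steps corrected the electronic energies. Electronic energies hold no zero-point energy, while a hydrogen moves in this step. Values are gas-phase electronic energy, counted from the starting form. The step crosses a 26.3 kcal/mol barrier. The barrier counts from a single conformer and arrangement of the partners, and a lower one is not ruled out. The forecast of 11.0 kcal/mol for the barrier came out 15.3 kcal/mol too low. The second minimum sits 13.9 kcal/mol above the first, and from there the path has a barrier that comes to 12.4 kcal/mol for the way back. The forecast of 3.0 kcal/mol for end minus start was 10.9 kcal/mol too low.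

Turn next to the saddle point. The hydride still bridges metal and carbon at the transition state, nearer to carbon, while the proton is on the move. C3-H5 stands at 1.21 Å at the top of the barrier. The guess of 1.50 Å for C3-H5 in the transition structure proved 0.29 Å too long. Ru5-H5 is 1.91 Å at the top of the barrier. On Ru5-H5 at the saddle point the forecaster named 1.76 Å, which is 0.15 Å too short. For the proton, N1-H1 is 1.15 Å at the top of the barrier, and at the top of the barrier O6-H1 comes to 1.35 Å. At the top of the barrier the angle Ru5-H5-C3 comes to 153°, and at the top of the barrier the angle N1-H1-O6 comes to 170°. Ru5-N1 is 2.11 Å at the top of the barrier, and O6-C3 is 1.33 Å at the top of the barrier. Bond lengths at the start and the end are left out, as too few were checked. The path runs through to the alcohol, and it is less sure that no ion pair, with the hydride alone moved, lies on the way behind a saddle point of its own. The remaining steps of the cycle were not calculated.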